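`CC(=O)[C:4]#[N+:7][S-:5].C/[N:1]=[CH:3]/CC(F)F`

An acetyl group sits on C4 of `CC(=O)[C:4]#[N+:7][S-:5]`, a methyl group sits on N1 of `C/[N:1]=[CH:3]/CC(F)F`, and a difluoroethyl group sits on C3 of that same molecule. The whole step as drawn is `CC(=O)[C:4]#[N+:7][S-:5].C/[N:1]=[CH:3]/CC(F)F>>CC(=O)[C:4]1=[N:7][S:5][C@@H:3](CC(F)F)[N:1]1C`. The step drawn here, read from left to right, is a 1,3-dipolar cycloaddition of a nitrile sulfide to an imine.

The left side holds two separate molecules, and neither has a ring. The nitrile sulfide carries a formal positive charge on N7 and a formal negative charge on S5, and its C4-N7 is drawn as a triple bond. The imine has N1-C3 drawn as a double bond, and C3 bears one hydrogen. The right side holds one molecule with a five-membered ring, three of its atoms, C4, N7 and S5, coming from the nitrile sulfide and two, N1 and C3, from the imine. Two bonds form. The new bond C4-N1 joins the imine nitrogen to the carbon of the nitrile sulfide, and the new bond S5-C3 joins the sulfur to the imine carbon. C4-N7 drops to a double bond, and N1-C3 drops to a single bond. The drawing of the product shows no formal charges, with S5 and N7 both neutral. C3 is a stereocentre in the product, drawn as one of its two mirror forms, while the reactants as drawn hold none.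

Geometries, harmonic frequencies and energies are all computed at B3LYP-D3(BJ)/def2-SVP in the gas phase; a reaction energy here is the product side's energy less the reactant side's, taken between the separate, relaxed molecules of the two sides; the class is one in which two molecules become one. This step has an electronic reaction energy of -46.0 kcal/mol; with zero-point energy it stands at -42.1 kcal/mol: a correction of +3.9 kcal/mol. The correction is a change in zero-point energy, the energy that every vibration keeps even at absolute zero: one molecule made from two has more vibrations than the two had together. Across all classes, over 22,029 computed steps in which two molecules become one (none larger than 28 non-hydrogen atoms), +4.5 kcal/mol is the median correction, and from +3.4 kcal/mol to +5.6 kcal/mol lie four in five; where no class is known, add 4.5 kcal/mol to the electronic reaction energy and keep a margin of 1.1 kcal/mol. That count is mostly of cycloadditions, though, and a whole class of any kind can lie outside its margin. Among 69 counted steps of this class the median correction is +3.9 kcal/mol; +3.4 kcal/mol to +4.7 kcal/mol holds four in five; this step's own correction lies inside that range. The reaction energy with zero-point energy of a further step of this class is estimated by its electronic reaction energy plus 3.9 kcal/mol, the margin being 0.8 kcal/mol (how far that range reaches from its median); what the margin covers is the correction's spread, not the error of a reaction energy. Worked on this step, the rule by the count of molecules gives -41.5 kcal/mol; computed: -42.1 kcal/mol; 0.6 kcal/mol apart, inside the count's margin of 1.1 kcal/mol. With the class's median, -46.0 kcal/mol plus 3.9 kcal/mol, the estimate for this step, -42.1 kcal/mol, meets the computed value to the tenth; on this step the class's rule is the closer of the two.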